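`F[C:5](=[CH2:7])[CH:6]=[O:2].C1C[CH:1]=[CH:8]O1`

Fluorine sits on C5 and a ring oxygen sits on C8 in the reaction as drawn: `F[C:5](=[CH2:7])[CH:6]=[O:2].C1C[CH:1]=[CH:8]O1>>F[C:5]1=[CH:6][O:2][C@@H:1]2CCO[C@@H:8]2[CH2:7]1`. The step drawn here, read from left to right, is a hetero-Diels-Alder reaction of a heterodiene with an alkene. The left side holds two molecules. One is a propenal with fluorine on its central carbon, C5; a carbon-carbon double bond joins C5 to the methylene end C7, and C5 also bears the aldehyde group, made up of C6 and O2. The chain of C7, C5, C6 and O2 is the heterodiene. The other molecule is dihydrofuran, a five-membered ring with one oxygen, and its double bond joins C1 and C8, the alkene of the step. C8 is the alkene carbon bonded to the ring oxygen, and C1 is bonded to a ring methylene group. The right side holds one molecule with two fused rings: a new six-membered ring containing O2 shares the edge between C1 and C8 with the five-membered ring. Two bonds form. C7-C8 joins the methylene end to the alkene carbon that bears the ring oxygen, and O2-C1 joins the aldehyde oxygen to the other alkene carbon. C7-C5 drops to a single bond, as do C6-O2 and C8-C1. C5-C6 rises to a double bond, and the fluorine of the product sits on that double bond. C1 and C8 are stereocentres in the product, each bearing one hydrogen. Everything here is at B3LYP-D3(BJ)/def2-SVP in the gas phase, the geometries and harmonic frequencies too; each reaction energy is the difference between the separate, relaxed molecules of the two sides: what the product side has, less what the reactant side has; throughout this class two molecules become one. For this step the calculation gives a reaction energy of -29.6 kcal/mol in electronic energy and of -24.3 kcal/mol with zero-point energy: its correction is +5.3 kcal/mol. Every vibration keeps some energy even at absolute zero, its zero-point energy; where two molecules join, part of their translation and rotation turns into new vibrations, which add to the product side's zero-point energy. Whatever the class, over 22,029 computed steps in which two molecules become one, the largest with 28 non-hydrogen atoms, around a median of +4.5 kcal/mol, four in five of the corrections lie from +3.4 kcal/mol to +5.6 kcal/mol; a step of an unknown class can go by this: add 4.5 kcal/mol to its electronic reaction energy, give or take 1.1 kcal/mol. That margin comes from the classes counted, most of them cycloadditions, and holds less often outside them. Set apart as this class, 174 counted steps show a median correction of +5.3 kcal/mol, with +4.9 kcal/mol to +6.0 kcal/mol for four in five; this step's own correction lies inside that range. Knowing the class sharpens the estimate: add 5.3 kcal/mol to the electronic reaction energy of a further step to reach the one with zero-point energy, margin 0.7 kcal/mol, that range's farthest reach from its median; neither margin says how accurate a reaction energy is at this level: each measures the spread of the correction. The coarser rule, worked on this step, gives -25.1 kcal/mol where the calculation has -24.3 kcal/mol: 0.8 kcal/mol apart, inside the coarser rule's margin of 1.1 kcal/mol. The class's rule on this step: -29.6 kcal/mol plus 5.3 kcal/mol gives -24.3 kcal/mol, which is the computed value to the tenth; of the two the class's rule lands nearer.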